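`O=[N+]([O-])/[CH:3]=[CH:5]/[O:1][CH2:7][CH:2]=[CH2:4]`

Let us start with the bonds. C3-C4 forms and O1-C7 breaks; those are the one bond made and the one bond lost. We write the reactant as `O=[N+]([O-])/[CH:3]=[CH:5]/[O:1][CH2:7][CH:2]=[CH2:4]` and the product as `O=[N+]([O-])[C@H:3]([CH2:4][CH:2]=[CH2:7])[CH:5]=[O:1]`, and we read the remaining changes off the drawings. C5-O1 rises to a double bond and becomes the aldehyde. C7-C2 rises to a double bond and becomes the new vinyl end. C3-C5 drops to a single bond, and C2-C4 drops to a single bond. The nitro group stands on C3 on both sides of the arrow, and C3 is a stereocentre in the product. At the saddle point the reacting atoms form a ring of six atoms, and the calculation finds it as a boat.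

Now we need an energy, and an energy needs a convention. In what we write from here on, barriers are counted from the reactant at its lowest located minimum; unless something else is named they are given in electronic energy, in the gas phase, at B3LYP-D3(BJ)/def2-SVP. That is also the level at which the saddle point and the minima on both sides were optimised; every other level named below is a single point on those structures.

How high is the barrier at the geometry's own level? The optimised structures yield a barrier of 31.3 kcal/mol in electronic energy above the reactant at its lowest located minimum at B3LYP-D3(BJ)/def2-SVP in the gas phase. And where does the product lie? We get a -12.6 kcal/mol reaction energy in electronic energy between the separate, relaxed molecules of the two sides at B3LYP-D3(BJ)/def2-SVP in the gas phase.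

What does the next level on our board say for this saddle point? It returns a barrier of 34.8 kcal/mol in electronic energy above the reactant at its lowest located minimum at PBE0-D3(BJ)/def2-SVP//B3LYP-D3(BJ)/def2-SVP in the gas phase. As for the shift, set against B3LYP-D3(BJ)/def2-SVP, PBE0-D3(BJ)/def2-SVP//B3LYP-D3(BJ)/def2-SVP raises the barrier, counted from the reactant at its lowest located minimum, by 3.5 kcal/mol, both in electronic energy in the gas phase. For the two sides of the arrow we find a -13.5 kcal/mol reaction energy in electronic energy between the separate, relaxed molecules of the two sides at PBE0-D3(BJ)/def2-SVP//B3LYP-D3(BJ)/def2-SVP in the gas phase.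

One level is left. Here the computed value is a barrier of 36.6 kcal/mol in electronic energy above the reactant at its lowest located minimum at ωB97X-D/def2-TZVP//B3LYP-D3(BJ)/def2-SVP in the gas phase. The product side comes out with a -14.1 kcal/mol reaction energy in electronic energy between the separate, relaxed molecules of the two sides at ωB97X-D/def2-TZVP//B3LYP-D3(BJ)/def2-SVP in the gas phase. For the barrier, set against B3LYP-D3(BJ)/def2-SVP, ωB97X-D/def2-TZVP//B3LYP-D3(BJ)/def2-SVP raises the barrier, counted from the reactant at its lowest located minimum, by 5.3 kcal/mol, both in electronic energy in the gas phase.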